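Look at the groups in this step: `CC(=O)[C:1]#[N+:9][S-:8].C[C:5](C)=[CH:3]CC#N>>CC(=O)[C:1]1=[N:9][S:8][C@H:3](CC#N)[C:5]1(C)C`. An acetyl group sits on C1, two methyl groups sit on C5, and C3 carries a hydrogen and a methylene that bears a cyano group. The step drawn here, read from left to right, is a 1,3-dipolar cycloaddition of a nitrile sulfide to an alkene.

What is the molecule on the left? Its reacting end is a row of three atoms, C1, N9 and S8, with a triple bond from C1 to N9, a formal plus charge on N9 and a formal minus charge on S8. And its partner? That is an alkene with the double bond C5-C3, and it has a nitrile group at the end of the methylene chain on C3.

What do you find on the right? One uncharged molecule, with a five-membered ring made of C1, N9, S8, C3 and C5. Which bonds are new? C1-C5 forms, and S8-C3 forms. Which are gone? None breaks outright: C5-C3 drops to a single bond, and C1-N9, triple on the left, stands double on the right. C5 now has four carbon neighbours: its two methyl groups, C1 and C3. C3 is a stereocentre as drawn, bonded to S8, C5, a hydrogen and the methylene.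

A reaction energy is the difference between the separate, relaxed molecules of the two sides; the geometries come from B3LYP-D3(BJ)/def2-SVP and stay the same at both levels; the comparison is of electronic energies in the gas phase. The reaction energy of this step is -34.7 kcal/mol at B3LYP/def2-SVP, -48.2 kcal/mol at B3LYP-D3(BJ)/def2-SVP, a shift of -13.5 kcal/mol. Among the 792 steps counted for this class, the shift has a median of -10.1 kcal/mol, eight of ten from -11.9 kcal/mol to -8.1 kcal/mol; among those counted, this step lies under that span. Given a further step of the class, the class's rule gives its reaction energy at B3LYP-D3(BJ)/def2-SVP as the one at B3LYP/def2-SVP less 10.1 kcal/mol, usually to within 2.0 kcal/mol, that span's farthest reach from its median; the margin is on the shift between the two levels alone, not on how accurate either level is. This step by the rule: -34.7 kcal/mol less 10.1 kcal/mol comes to -44.8 kcal/mol, against -48.2 kcal/mol at B3LYP-D3(BJ)/def2-SVP; 3.4 kcal/mol apart, outside the margin.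

How often such an estimate holds was counted on some computed cases of the class; for further cases it may hold less often.

On the same geometries the more reliable ωB97M-V/def2-TZVP gives this step a reaction energy of -56.9 kcal/mol.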